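The bonds to be made and broken stand in the reaction as drawn, `O=[S:7]1(=O)[CH2:4][CH:3]=[CH:1][C@@H:5]1c1ccc(C(F)(F)F)cc1>>O=[S:7]=O.FC(F)(F)c1ccc(/[CH:5]=[CH:1]\[CH:3]=[CH2:4])cc1`. As drawn, from left to right, this step is a cheletropic loss of sulfur dioxide from a 3-sulfolene to a diene. The reactant is a five-membered cyclic sulfone whose ring runs from S7 through C4, C3, C1 and C5 back to S7. The sulfur atom S7 carries two doubly bonded oxygen atoms, and these stay on it from the reactant to the product. C4 is a methylene carbon, with two hydrogens and no other substituent. C3 and C1 each bear one hydrogen and share the one carbon-carbon double bond of the five-membered ring. C5 is the stereocentre of the reactant: it bears one hydrogen and a phenyl ring, and that phenyl ring has a trifluoromethyl group para to its point of attachment. One molecule gives two, and no atom in any of the three species carries a formal charge. Two bonds break, C4-S7 and C5-S7, and these are the two links between S7 and the carbon chain. No atom gains a new neighbour, and no carbon-hydrogen bond changes. The C3-C1 double bond drops to a single bond, while C4-C3 rises to a double bond and C1-C5 rises to a double bond. S7 leaves with its two oxygen atoms as sulfur dioxide. The open-chain diene now ends in a methylene carbon, C4, at one terminus; at the other, C5 bears the aryl group and one hydrogen, and it has ceased to be a stereocentre. As drawn, the aryl group and C3 stand cis across C1-C5. Counted from the reactant at its lowest located minimum: electronic energies, gas phase, geometries from B3LYP-D3(BJ)/def2-SVP throughout. -0.8 kcal/mol: by so much this step's barrier moves from B3LYP/def2-SVP, 20.2 kcal/mol, to B3LYP-D3(BJ)/def2-SVP, 19.4 kcal/mol. Over 477 steps of the class, computed alike, that change has a median of 0.0 kcal/mol; its middle eight tenths run from -1.0 kcal/mol to +1.1 kcal/mol: this step lies inside that span. A small median move, 0.0 kcal/mol: on a next step of this class computed alike allow for 1.1 kcal/mol around the barrier at B3LYP/def2-SVP with the median added: so near the sum came to the barrier at B3LYP-D3(BJ)/def2-SVP in eight of ten or more of these steps. On this step itself 20.2 kcal/mol with the median added gives 20.2 kcal/mol, 0.8 kcal/mol from the 19.4 kcal/mol at B3LYP-D3(BJ)/def2-SVP: within that allowance. With the geometries unchanged, a better level, ωB97M-V/def2-TZVP, gives this step a barrier of 34.7 kcal/mol.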